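Question: for the reaction `C=N[N:1]=[CH2:8].C[N:7](O)[CH3:5]>>C=N[N:1]([CH2:8][N:7](C)O)[CH3:5]`, where along the path does each bond change, where does the transition state lie, and how high is the barrier?

Start from the drawing. In `C=N[N:1]=[CH2:8]`, N1 is doubly bonded to the terminal methylene carbon C8 and singly bonded to a second nitrogen, which carries a methylene end of its own. In `C[N:7](O)[CH3:5]`, N7 carries a hydroxyl group and two methyl groups, and C5 is one of these methyl carbons. The product `C=N[N:1]([CH2:8][N:7](C)O)[CH3:5]` has C8 bonded to N7 and the methyl carbon C5 bonded to N1. Reading the two sides against each other: N7-C8 forms, C5-N1 forms, C5-N7 breaks, and C8-N1 drops to a single bond. The reacting atoms N1, C8, N7 and C5 form a ring of four atoms at the transition state.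

What would one expect from these structures alone? The forecaster reasoned that N7 keeps a usable lone pair beside its oxygen and that the unsubstituted C8 should accept it readily. It therefore expected the addition of N7 to C8 to come ahead of the loss of the methyl group from N7. The forecaster pictured N7 as positively polarised and N1 as negatively polarised once that addition has started, which should prepare the methyl group to move across. The forecaster judged this front-side shift of a saturated carbon inside the small ring to be costly, so the barrier should be set by it. The saddle point was expected to be late. The path was expected to run in two stages through a single saddle point, with an easy addition and then a difficult migration.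

Now the calculation. As a convention, what follows is electronic energy at B3LYP-D3(BJ)/def2-SVP in the gas phase wherever nothing else is named, with each barrier counted from the complex of the two partners. For the bonds, the bond orders are of Wiberg's kind, in the IAO basis.

The midpoint of the stretch is a good place to compare the new bond at C8 with the two bonds of the migrating methyl carbon: at 50% of the stretch of the path in which the bonds change the electronic energy at B3LYP-D3(BJ)/def2-SVP in the gas phase is 52.6 kcal/mol above the complex of the two partners, with N7-C8 at 1.59 Å (bond order 0.75), C5-N1 at 2.36 Å (0.09), C5-N7 at 1.71 Å (0.82). On the sequence of the bond changes: the blind forecast that N7-C8 would change before C5-N7 along the path holds: along the path N7-C8 changes before C5-N7. For the second new bond, along the path N7-C8 changes before C5-N1.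

Where is the saddle point? In the computed path the transition state lies at 68% of the stretch of the path in which the bonds change. The blind forecast that the transition state would be late holds: judged by how far the bond changes have come, the transition state is late. As to how the bond changes are distributed, the forecast that the path would run in two stages does not hold: along the path the bonds change in one stage.

The height of the saddle point comes next. The optimised structures yield a 65.1 kcal/mol barrier in electronic energy above the complex of the two partners at B3LYP-D3(BJ)/def2-SVP in the gas phase. A single-point refinement on the same geometries gives a 70.7 kcal/mol barrier in electronic energy above the complex of the two partners at ωB97M-V/def2-TZVP//B3LYP-D3(BJ)/def2-SVP in the gas phase. Regarding the height, the blind forecast of 44.0 kcal/mol for the barrier in electronic energy above the complex of the two partners at B3LYP-D3(BJ)/def2-SVP in the gas phase came out 21.1 kcal/mol too low.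

What remains is the product end, where the thing to look at is the position of C5 between its two nitrogen atoms: at 98% of the stretch of the path in which the bonds change the electronic energy at B3LYP-D3(BJ)/def2-SVP in the gas phase is 37.6 kcal/mol above the complex of the two partners, with N7-C8 at 1.43 Å (bond order 1.01), C5-N1 at 1.84 Å (0.83), C5-N7 at 2.35 Å (0.06).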